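Which groups sit on the reacting atoms of `CC(=O)[C@@H:5]1[CH:7]=[CH:1][O:8]1>>CC(=O)/[CH:5]=[CH:7]/[CH:1]=[O:8]`? C5 bears an acetyl group and one hydrogen, and its two remaining bonds go to O8 and C7. C7 and C1 each carry one hydrogen and no other group. O8 bears no substituent and links C1 with C5. The acetyl group is thus attached directly to the one saturated ring carbon, and its own carbonyl stands next to C5. That carbonyl is drawn alike on both sides of the arrow.

What kind of molecule is the reactant? `CC(=O)[C@@H]1C=CO1` holds a four-membered ring of one oxygen and three carbons, with one carbon-carbon double bond inside the ring. The step drawn here, read from left to right, is a four-electron ring opening of a 2H-oxete.

What does the product look like? `CC(=O)/[CH:5]=[CH:7]/[CH:1]=[O:8]` is an open chain of five carbons. The chain starts at the methyl group of the acetyl unit and runs through the ketone carbon to C5, C7 and C1. It ends in an aldehyde group, made up of C1 and O8. The ring of the reactant is gone, and the chain now has a carbonyl group at each side of one carbon-carbon double bond.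

Which bonds change between the labelled atoms? O8-C5 breaks, and this is the one bond that is lost. O8-C1 rises to a double bond, which gives the aldehyde group. C7-C5 rises to a double bond. C1-C7 drops to a single bond. The carbon-carbon double bond of the reactant has therefore shifted by one position along the three labelled carbons. No pair of atoms that stood apart in the reactant becomes bonded in the product.

What else can be read from the two drawings? C5 is a stereocentre in the reactant, drawn with a defined configuration, and the product has no stereocentre. The C7-C5 double bond of the product is drawn trans. Each of C5, C7 and C1 has one hydrogen on both sides of the arrow.

At B3LYP-D3(BJ)/def2-SVP in the gas phase: electronic energies, counted from the minimum at the reactant end of the path; a bond's progress is the share made of its change in Wiberg bond order between the path's two ends. 25.8 kcal/mol up to the saddle point, -29.1 kcal/mol from end to end of the path. The saddle point has O8-C5 at 1.97 Å (bond order 0.54). The 209 steps of its class, computed alike, have a median of 48% for how far the breaking bond has come at the saddle point, and eight of ten lie between 45% and 57%; here it is 45%: this step lies at the lower edge of that span. Halved at the median of their reaction energies, -27.6 kcal/mol, these steps show a median of 48% at the saddle points of the more downhill half and of 50% in the other half: in this class the two halves do not part clearly; this step is of the more downhill half. Three classes computed alike, in the order of their median reaction energies, each with that median and with the median of how far the bonds have come at its saddle points: an intramolecular Diels-Alder reaction, 166 steps: -36.3 kcal/mol, 35%; this step's class, 209 steps: -27.6 kcal/mol, 48%; a 1,3-dipolar cycloaddition of nitrous oxide to an alkene, 71 steps: +0.9 kcal/mol, 42%. At the more reliable ωB97M-V/def2-TZVP the median reaction energy for the 1,3-dipolar cycloaddition of nitrous oxide to an alkene would be about -5 kcal/mol in place of +0.9 kcal/mol, so over half of the steps counted for it are downhill, not uphill.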